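`O=[c:9]1[o:6][n:2][c:1](-[c:7]2ccc(-c3ccco3)cc2)[o:4]1`

C1 of the reactant carries a para-substituted benzene ring through C7, and the para position of that benzene ring bears a furan ring, joined through a carbon next to the furan oxygen: `O=[c:9]1[o:6][n:2][c:1](-[c:7]2ccc(-c3ccco3)cc2)[o:4]1>>O=[C:9]=[O:6].c1coc(-c2cc[c:7]([N:2]=[C:1]=[O:4])cc2)c1`.

The step drawn here, read from left to right, is a loss of carbon dioxide from a dioxazolone to an isocyanate (the Lossen type).

What makes up the reactant `O=[c:9]1[o:6][n:2][c:1](-[c:7]2ccc(-c3ccco3)cc2)[o:4]1`? Its five-membered ring runs C9, O6, N2, C1, O4, and O4 closes the ring onto C9. C9 bears a carbonyl oxygen outside the ring and the two ring oxygens, O6 and O4. N2 stands between O6 and C1 and carries no substituent of its own. C1 has three neighbours: N2, O4 and C7.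

Which bonds break? Three of them do. N2-O6 breaks, which parts the nitrogen from the ring oxygen next to it. C9-O4 breaks, which parts the carbonyl carbon from the other ring oxygen. C7-C1 breaks, which takes the benzene ring off C1.

Which bond forms? One does: C7-N2 forms, and the benzene ring now stands on N2.

What is new in the products? The five-membered ring is gone. In the carbon dioxide `O=[C:9]=[O:6]`, C9 holds its carbonyl oxygen and O6, and O6-C9 rises to a double bond. In the isocyanate `[O:4]=[C:1]=[N:2][c:7]1ccc(-c2ccco2)cc1`, C1-O4 rises to a double bond, and C1 stands between N2 and O4. The furan ring and the benzene ring keep their own bonds, and the bond between these two rings stays as drawn.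

Electronic energies in the gas phase, barriers from the reactant at its lowest located minimum; both levels on geometries from B3LYP-D3(BJ)/def2-SVP.

This step's barrier is 42.2 kcal/mol at B3LYP/def2-SVP and 41.8 kcal/mol at B3LYP-D3(BJ)/def2-SVP: it moves by -0.4 kcal/mol. Over 132 steps of the class, computed alike, that change has a median of -0.3 kcal/mol; its middle eight tenths run from -0.5 kcal/mol to -0.1 kcal/mol: this step lies inside that span. What to allow for on a next step of this class computed alike: 0.2 kcal/mol around the barrier at B3LYP/def2-SVP with the class's median added, as in eight of ten or more of these steps. For this step too the sum came within the allowance: 41.9 kcal/mol, 0.1 kcal/mol from its barrier at B3LYP-D3(BJ)/def2-SVP.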